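In `C[N:8]([CH3:9])[CH2:6][N:5](C)C>>C[N:8]=[CH2:6].C[N:5](C)[CH3:9]`, what happens to the bonds C9-N5, C9-N8, C6-N5 and C6-N8?

A carbon-nitrogen bond forms, two carbon-nitrogen bonds break and a carbon-nitrogen single bond becomes a double bond: this pattern the step shares with the other members of its class, steps that start from one molecule, all from a public data set, all recomputed at one level. Membership goes by the changing bonds and by which of them share an atom, not by what else the molecule bears; the largest member has 10 non-hydrogen atoms.

By label, C9-N5 forms, C9-N8 breaks, C6-N5 breaks and C6-N8 rises to a double bond. The reactant that holds these atoms is one small neutral molecule: a methylene carbon, C6, bearing two hydrogens and two dimethylamino groups. N5 is the nitrogen of one of those groups, and both of its methyl groups are unlabelled. N8 is the nitrogen of the other group, and it bears one unlabelled methyl group and the methyl carbon C9, which has three hydrogens. In the reactant, C6 and C9 each have four single bonds, and N5 and N8 each have three. The four reacting atoms are C9, N8, C6 and N5, and at the saddle point they form a ring of four atoms. Two neutral molecules come out of the step. One is the imine `[CH2:6]=[N:8]C`, whose new double bond joins N8 to the methylene end C6, with one methyl group on N8. The other is the tertiary amine `C[N:5](C)[CH3:9]`, trimethylamine, whose new bond joins C9 to N5, giving that nitrogen three methyl groups.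

One level throughout, B3LYP-D3(BJ)/def2-SVP, geometries and harmonic frequencies included; 298.15 K, an ideal gas at 1 atm; in this class one molecule passes through the saddle point; each barrier is taken from the minimum at the reactant end of the path. From electronic to Gibbs free energy a barrier adds three changes: zero-point energy, thermal enthalpy, and entropy times minus the temperature. This step has an electronic barrier of 86.7 kcal/mol; in free energy it stands at 83.8 kcal/mol: a correction of -2.9 kcal/mol. Four in five of 156 counted steps of the class show a correction from -3.6 kcal/mol to -0.6 kcal/mol, median -1.9 kcal/mol; this step's correction lies inside that range. For a further step of the class: its electronic barrier less 1.9 kcal/mol, margin 1.7 kcal/mol: enough in at least four of five counted steps. For this step the median correction gives 84.8 kcal/mol, the computed barrier 83.8 kcal/mol: a gap of 1.0 kcal/mol, inside the margin.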